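On seeing `C=CN(C)[C:3](N)=[O:6]` and `[H][H]`, the forecaster thought of a four-centre addition of dihydrogen to a polar double bond, which it expected to be very difficult. The forecaster reasoned that the bond between the two hydrogens is strong and nonpolar, and that it would have to split unevenly inside a small ring of poorly aligned orbitals. Ha was expected to go to carbon as a hydride-like atom, and Hb was expected to go to oxygen as a proton-like atom. The forecaster argued that the two nitrogen atoms on C3 share their lone pairs with the carbonyl group, so that C3 should accept the hydride-like Ha poorly. It reasoned further that this delocalisation would be lost once C3 is tetrahedral, so that the reactant should be stabilised against the transition state. The vinyl group on nitrogen was thought to take away some of that donation, but the forecaster judged that the net stabilisation of the reactant would remain strong. The forecaster concluded that the barrier should lie well above that of a simple aldehyde with dihydrogen. For the geometry, the forecaster pictured a partly made C3-Ha bond, and it expected O6-Hb to be somewhat shorter because the basic oxygen should pull the proton-like Hb in. The forecaster assumed that bond making and bond breaking would be about equally advanced, so the transition state should be central.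

The drawn structures fix the bookkeeping of `C=CN(C)[C:3](N)=[O:6].[H][H]>>C=CN(C)[CH:3](N)[OH:6]`. C3-Ha forms, O6-Hb forms and Hb-Ha breaks, while C3-O6 drops to a single bond. The four reacting atoms C3, O6, Hb and Ha make up a ring of four atoms at the saddle point, and the product side is one molecule, `C=CN(C)C(N)O`.

In geometry, the calculation gives 2.04 Å for C3-Ha and 1.06 Å for O6-Hb and 1.38 Å for Hb-Ha at the transition state. For the electronic description, the bond orders are of Wiberg's kind, in the IAO basis and the charges are IAO charges, at B3LYP-D3(BJ)/def2-SVP on the data set's geometries. The calculation gives a C3-Ha bond order of 0.18 at the transition state, an O6-Hb bond order of 0.57 and an Hb-Ha bond order of 0.24. The carbonyl bond shows a C3-O6 bond order of 1.10. On how far the bonds to carbon and oxygen have changed: C3-Ha stands at 20% of its change in bond order, and O6-Hb stands at 65% of its change in bond order. For the bond between the hydrogens, Hb-Ha stands at 76% of its change in bond order. Bond breaking is thus ahead of bond making, whereas the forecaster had assumed that the two would be about equally advanced. Averaged over the ring, the three forming and breaking bonds have made 54% of their change in bond order on average, and the calculation gives a synchronicity of 0.69 at the transition state. The charges on the two hydrogens come out as -0.54 e on Ha at the transition state and 0.30 e on Hb. The two heavy atoms carry -0.55 e on O6 and 0.52 e on C3.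

The question of height comes next, and for it energies are given in electronic energy at B3LYP-D3/TZVP in the gas phase, unless something else is named, and a barrier is counted from the separate reactants, each as the data set optimised it on its own. Bond orders and charges are ours, at B3LYP-D3(BJ)/def2-SVP on the geometries of the RGD1 data set; the energies are that set's own, at B3LYP-D3/TZVP; the set assigned the saddle point to this reaction with a trained classifier, and it reports no path followed from it at a DFT level. The calculation gives a barrier in electronic energy at B3LYP-D3/TZVP in the gas phase (above the separate reactants, each as the data set optimised it on its own) that comes to 71.7 kcal/mol. Between the two sides it gives a 1.7 kcal/mol reaction energy in electronic energy at B3LYP-D3/TZVP in the gas phase (between the molecules of the two sides, each as the data set optimised it on its own). For the back reaction it gives a reverse barrier of 70.0 kcal/mol in electronic energy at B3LYP-D3/TZVP in the gas phase (above the product as the data set optimised it on its own).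

The verdicts can now be placed item by item. On the height: the blind forecast of 82.0 kcal/mol for the barrier in electronic energy at B3LYP-D3/TZVP in the gas phase (above the separate reactants, each as the data set optimised it on its own) lies 10.3 kcal/mol over the calculated value. On the bond to carbon: the blind forecast of 1.48 Å for C3-Ha at the transition state is 0.56 Å shorter than the calculated value. On the bond to oxygen: the forecast of 1.32 Å for O6-Hb is 0.26 Å longer than the calculated value. On the position of the saddle point: the blind forecast that the transition state would be central holds: the transition state is central.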